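What barrier and what reaction energy does each level of theory give for the step `c1coc(/[CH:4]=[CH:9]/[CH:1]=[CH2:3])c1.CNC(=O)[CH:8]=[CH2:2]>>CNC(=O)[C@@H:8]1[C@H:4](c2ccco2)[CH:9]=[CH:1][CH2:3][CH2:2]1`, on structures optimised at one of these levels?

At the saddle point the reacting atoms form a ring of six atoms: C3, C1, C9, C4, C8 and C2. Reading the two sides of the drawing, C3-C2 forms and C4-C8 forms in the same step. C3-C1, C9-C4 and C2-C8 each drop to a single bond, and C1-C9 rises to a double bond. The step drawn here, read from left to right, is a Diels-Alder reaction. C4 carries the five-membered oxygen ring and C8 carries the methylcarbamoyl group. The saddle point is endo, with the amide carbonyl group s-cis to the reacting C2-C8 double bond.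

The saddle point and the minima on both sides were optimised at B3LYP-D3(BJ)/def2-SVP, and every other level here is a single point on those structures. The setting, unless another is named: electronic energy, B3LYP-D3(BJ)/def2-SVP, the gas phase, with a barrier measured from the separated molecules. How high is the barrier at the level of the geometry? What does each other level give, and by how much does it shift that barrier?

The calculation starts from a 7.8 kcal/mol barrier in electronic energy above the separated molecules at B3LYP-D3(BJ)/def2-SVP in the gas phase. The step as a whole comes with a -39.3 kcal/mol reaction energy in electronic energy between the separate, relaxed molecules of the two sides at B3LYP-D3(BJ)/def2-SVP in the gas phase.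

Changing the basis set alone leads to a 12.5 kcal/mol barrier in electronic energy above the separated molecules at B3LYP-D3(BJ)/def2-TZVP//B3LYP-D3(BJ)/def2-SVP in the gas phase. Beside it stands a -31.1 kcal/mol reaction energy in electronic energy between the separate, relaxed molecules of the two sides at B3LYP-D3(BJ)/def2-TZVP//B3LYP-D3(BJ)/def2-SVP in the gas phase. In electronic energy in the gas phase, the change from B3LYP-D3(BJ)/def2-SVP to B3LYP-D3(BJ)/def2-TZVP//B3LYP-D3(BJ)/def2-SVP raises the barrier, counted from the separated molecules, by 4.7 kcal/mol.

Two levels then share one functional and differ in basis set. The first of them has a 12.6 kcal/mol barrier in electronic energy above the separated molecules at M06-2X/6-311+G(d,p)//B3LYP-D3(BJ)/def2-SVP in the gas phase. For the whole step it has a -41.8 kcal/mol reaction energy in electronic energy between the separate, relaxed molecules of the two sides at M06-2X/6-311+G(d,p)//B3LYP-D3(BJ)/def2-SVP in the gas phase. In electronic energy in the gas phase, the change from B3LYP-D3(BJ)/def2-SVP to M06-2X/6-311+G(d,p)//B3LYP-D3(BJ)/def2-SVP raises the barrier, counted from the separated molecules, by 4.8 kcal/mol.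

The second of them has a 14.6 kcal/mol barrier in electronic energy above the separated molecules at M06-2X/def2-TZVP//B3LYP-D3(BJ)/def2-SVP in the gas phase. Its value for the whole step is a -39.0 kcal/mol reaction energy in electronic energy between the separate, relaxed molecules of the two sides at M06-2X/def2-TZVP//B3LYP-D3(BJ)/def2-SVP in the gas phase. In electronic energy in the gas phase, the change from B3LYP-D3(BJ)/def2-SVP to M06-2X/def2-TZVP//B3LYP-D3(BJ)/def2-SVP raises the barrier, counted from the separated molecules, by 6.8 kcal/mol.

Two levels remain, each with a functional of its own. One has a 10.0 kcal/mol barrier in electronic energy above the separated molecules at PBE0-D3(BJ)/def2-TZVP//B3LYP-D3(BJ)/def2-SVP in the gas phase, and for the whole step a -42.6 kcal/mol reaction energy in electronic energy between the separate, relaxed molecules of the two sides at PBE0-D3(BJ)/def2-TZVP//B3LYP-D3(BJ)/def2-SVP in the gas phase. In electronic energy in the gas phase, the change from B3LYP-D3(BJ)/def2-SVP to PBE0-D3(BJ)/def2-TZVP//B3LYP-D3(BJ)/def2-SVP raises the barrier, counted from the separated molecules, by 2.2 kcal/mol.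

The other has a 15.2 kcal/mol barrier in electronic energy above the separated molecules at ωB97M-V/def2-TZVP//B3LYP-D3(BJ)/def2-SVP in the gas phase, and for the whole step a -42.6 kcal/mol reaction energy in electronic energy between the separate, relaxed molecules of the two sides at ωB97M-V/def2-TZVP//B3LYP-D3(BJ)/def2-SVP in the gas phase. In electronic energy in the gas phase, the change from B3LYP-D3(BJ)/def2-SVP to ωB97M-V/def2-TZVP//B3LYP-D3(BJ)/def2-SVP raises the barrier, counted from the separated molecules, by 7.4 kcal/mol.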